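Bonds to keep straight in `COC(=O)[N:3]=[N+:6]=[N-:2].C[Si](C)(C)O[CH:4]=[CH2:7]>>COC(=O)[N:3]1[N:6]=[N:2][CH2:7][C@@H:4]1O[Si](C)(C)C`: N3-C4 and N2-C7 are the two that form. N3-N6 drops to a single bond, and C4-C7 drops to a single bond. Reading the labels: N3 is the azide nitrogen that carries the methoxycarbonyl group, N2 is the terminal azide nitrogen, C4 is the alkene carbon that carries the trimethylsilyloxy group, and C7 is the methylene end. N3 ends up on the oxygen-bearing carbon and N2 on the methylene carbon, with N6 between them, and the product `COC(=O)[N:3]1[N:6]=[N:2][CH2:7][C@@H:4]1O[Si](C)(C)C` holds a five-membered ring of N3, N6, N2, C7 and C4.

As drawn, from left to right, this step is a 1,3-dipolar cycloaddition of an azide to an alkene.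

At the saddle point the reacting atoms form a ring of five atoms. That saddle point and the minima on both sides were optimised at B3LYP-D3(BJ)/def2-SVP, and every other level below is a single point on those geometries. What I want from this step: how high is the barrier at each level, what is the reaction energy at each level, and by how much does each barrier differ from the one at the geometry's own level? Here the level is B3LYP-D3(BJ)/def2-SVP in the gas phase, energies are told in electronic energy and a barrier is measured from the separated molecules, save where something else is named.

Start with the level of the geometry itself, where the calculation gives a 5.8 kcal/mol barrier in electronic energy above the separated molecules at B3LYP-D3(BJ)/def2-SVP in the gas phase. Same functional, another basis set, on those geometries: the step shows an 11.1 kcal/mol barrier in electronic energy above the separated molecules at B3LYP-D3(BJ)/def2-TZVP//B3LYP-D3(BJ)/def2-SVP in the gas phase. Same basis set as that one, another functional: the calculation arrives at a 15.2 kcal/mol barrier in electronic energy above the separated molecules at ωB97M-V/def2-TZVP//B3LYP-D3(BJ)/def2-SVP in the gas phase. Another functional again, with another basis set, on the same geometries: the step comes out with a 12.7 kcal/mol barrier in electronic energy above the separated molecules at ωB97X-D/6-311+G(d,p)//B3LYP-D3(BJ)/def2-SVP in the gas phase.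

Now the reaction energies, in the same order. The starting entry is a reaction energy that comes to -33.9 kcal/mol in electronic energy between the separate, relaxed molecules of the two sides at B3LYP-D3(BJ)/def2-SVP in the gas phase. Next comes a reaction energy that comes to -25.9 kcal/mol in electronic energy between the separate, relaxed molecules of the two sides at B3LYP-D3(BJ)/def2-TZVP//B3LYP-D3(BJ)/def2-SVP in the gas phase. The third entry is a reaction energy that comes to -35.1 kcal/mol in electronic energy between the separate, relaxed molecules of the two sides at ωB97M-V/def2-TZVP//B3LYP-D3(BJ)/def2-SVP in the gas phase. The list closes with a reaction energy that comes to -35.9 kcal/mol in electronic energy between the separate, relaxed molecules of the two sides at ωB97X-D/6-311+G(d,p)//B3LYP-D3(BJ)/def2-SVP in the gas phase.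

Back to the barriers, each single point set against the geometry's own level. With the basis set changed alone, from B3LYP-D3(BJ)/def2-SVP to B3LYP-D3(BJ)/def2-TZVP//B3LYP-D3(BJ)/def2-SVP the barrier, counted from the separated molecules, rises by 5.3 kcal/mol; both barriers are in electronic energy in the gas phase. With functional and basis set both changed, from B3LYP-D3(BJ)/def2-SVP to ωB97M-V/def2-TZVP//B3LYP-D3(BJ)/def2-SVP the barrier, counted from the separated molecules, rises by 9.4 kcal/mol; both barriers are in electronic energy in the gas phase. The last level also differs in both, and there from B3LYP-D3(BJ)/def2-SVP to ωB97X-D/6-311+G(d,p)//B3LYP-D3(BJ)/def2-SVP the barrier, counted from the separated molecules, rises by 6.9 kcal/mol; both barriers are in electronic energy in the gas phase.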